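Which bonds have to be made and which broken, atom by atom, in this step: `C1C[C:1](=[CH2:2])[C:6](=[CH2:9])C1.c1coc([CH:4]=[S:5])n1>>c1coc([C@@H:4]2[CH2:2][C:1]3=[C:6](CCC3)[CH2:9][S:5]2)n1`? The step drawn here, read from left to right, is a hetero-Diels-Alder reaction of a diene with a thiocarbonyl compound. Look at the left side. You have a cyclopentane ring whose neighbouring carbons C1 and C6 each carry a methylene group by a double bond, C1 to C2 and C6 to C9. Its partner is a thioaldehyde: C4 is double-bonded to S5, carries one hydrogen, and is attached to an oxazole ring at the carbon between the ring oxygen and the ring nitrogen. What is new on the right? C2-C4 forms and C9-S5 forms. What is gone? Three drawn double bonds: C2-C1 drops to a single bond, C6-C9 drops to a single bond, and C4-S5 drops to a single bond. C1-C6 rises to a double bond. The product has a six-membered ring of C4, C2, C1, C6, C9 and S5, fused to the five-membered carbon ring at C1 and C6. What sits at the reacting atoms? C2 and C9 are methylene carbons, each with two hydrogens; S5 carries nothing beyond its two ring bonds; and C4, bearing a hydrogen and the oxazole ring, is a stereocentre, drawn as one enantiomer. All energies are electronic energies in the gas phase; reaction energies are differences between the separate, relaxed molecules of the two sides; the geometries come from B3LYP-D3(BJ)/def2-SVP and stay the same at both levels. From B3LYP/def2-SVP to B3LYP-D3(BJ)/def2-SVP this step's reaction energy goes from -34.3 kcal/mol to -43.1 kcal/mol; that is a shift of -8.8 kcal/mol. Among the 160 steps counted for this class, the same change of level shifts the reaction energy by -11.5 kcal/mol in the median, by -14.2 kcal/mol to -7.9 kcal/mol in eight of ten; among those counted, this step lies inside that span. For a further step in this class, take 11.5 kcal/mol off its reaction energy at B3LYP/def2-SVP to estimate the one at B3LYP-D3(BJ)/def2-SVP, allowing 3.6 kcal/mol (how far that span reaches from its median); the margin tells how well the one level can stand in for the other in this class, not how accurate either is. Applied to this step, the rule turns -34.3 kcal/mol into -45.8 kcal/mol (less 11.5 kcal/mol); at B3LYP-D3(BJ)/def2-SVP the calculation gives -43.1 kcal/mol; the two values lie 2.7 kcal/mol apart, inside the margin; if the 11.5 kcal/mol is left out, the gap comes to 8.8 kcal/mol.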